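I start with the drawing: `C/[CH:5]=[N+:9](/C)[O-:3].C[C:2]#[C:4]CC#N>>C[C@H:5]1[N:9](C)[O:3][C:4](CC#N)=[C:2]1C`. C5 carries a methyl group and a hydrogen, and it is doubly bonded to N9. N9 carries a methyl group and O3, and O3 bears the negative charge. C2 carries a methyl group. C4 carries a cyanomethyl group, and the cyano group stands one carbon away from C4. C2 and C4 share the triple bond.

As drawn, from left to right, this step is a 1,3-dipolar cycloaddition of a nitrone to an alkyne.

Two bonds form: C5-C2 and O3-C4. C5-N9 drops to a single bond. C2-C4 drops to a double bond. The product ring holds five atoms.

How high should the climb be? The forecaster reasoned that the cyano group would act only as a weak inductive acceptor. The forecaster thought the nitrone would be an ordinary dipole. The forecaster reasoned that the methyl groups on C2 and C5 would come near each other and add some cost. The forecaster argued that bending the linear triple bond would demand more distortion than an alkene partner would. The barrier should then stand somewhat above that of a typical activated case. The forecaster reasoned that trading pi bonding for two sigma bonds would release energy. The five-membered ring should add little cost, and the weak nitrogen-oxygen bond should stay.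

Energies are given in electronic energy at ωB97M-V/def2-TZVP//B3LYP-D3(BJ)/def2-SVP in the gas phase and a barrier is counted from the separated molecules, unless something else is named.

I begin with the bare saddle point. The calculation gives me a barrier that comes to 13.8 kcal/mol in electronic energy above the separated molecules at ωB97M-V/def2-TZVP//B3LYP-D3(BJ)/def2-SVP in the gas phase. As to the height of that climb, the blind forecast of 18.0 kcal/mol for the barrier in electronic energy above the separated molecules at ωB97M-V/def2-TZVP//B3LYP-D3(BJ)/def2-SVP in the gas phase was 4.2 kcal/mol too high.

The zero-point term comes next, with a barrier that comes to 15.2 kcal/mol in electronic energy with zero-point energy above the separated molecules at ωB97M-V/def2-TZVP//B3LYP-D3(BJ)/def2-SVP in the gas phase. Enthalpy is the next kind, and I note a barrier that comes to 14.5 kcal/mol in enthalpy above the separated molecules at ωB97M-V/def2-TZVP//B3LYP-D3(BJ)/def2-SVP in the gas phase. Free energy comes after it, and I commit to a barrier that comes to 28.5 kcal/mol in free energy (harmonic, 1 atm) above the separated molecules at ωB97M-V/def2-TZVP//B3LYP-D3(BJ)/def2-SVP in the gas phase. The low modes get their own treatment, which leaves a barrier that comes to 28.7 kcal/mol in free energy (low modes after Grimme, 1 atm) above the separated molecules at ωB97M-V/def2-TZVP//B3LYP-D3(BJ)/def2-SVP in the gas phase.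

A standard state says at which pressure or concentration a species is taken to stand when its free energy is quoted; for dissolved species that is a fixed molar concentration. On that footing I write down a barrier that comes to 26.6 kcal/mol in free energy (harmonic, 1 M) above the separated molecules at ωB97M-V/def2-TZVP//B3LYP-D3(BJ)/def2-SVP in the gas phase. With the low modes treated as well, I have a barrier that comes to 26.9 kcal/mol in free energy (low modes after Grimme, 1 M) above the separated molecules at ωB97M-V/def2-TZVP//B3LYP-D3(BJ)/def2-SVP in the gas phase.

Now I move the zero of the count. From the new zero I get a barrier that comes to 22.8 kcal/mol in electronic energy above the complex of the two partners at ωB97M-V/def2-TZVP//B3LYP-D3(BJ)/def2-SVP in the gas phase. The same zero in free energy gives a barrier that comes to 26.9 kcal/mol in free energy (harmonic, 1 M) above the complex of the two partners at ωB97M-V/def2-TZVP//B3LYP-D3(BJ)/def2-SVP in the gas phase.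

Where does the step lead? The path ends with a reaction energy of -39.7 kcal/mol in electronic energy between the minima at the two ends of the path at ωB97M-V/def2-TZVP//B3LYP-D3(BJ)/def2-SVP in the gas phase. I also note a reaction energy of -36.0 kcal/mol in electronic energy between the minima at the two ends of the path at B3LYP-D3(BJ)/def2-SVP in the gas phase. The two sides differ by a reaction energy of -49.2 kcal/mol in electronic energy between the separate, relaxed molecules of the two sides at ωB97M-V/def2-TZVP//B3LYP-D3(BJ)/def2-SVP in the gas phase. The blind forecast of -38.0 kcal/mol for the reaction energy in electronic energy between the separate, relaxed molecules of the two sides at ωB97M-V/def2-TZVP//B3LYP-D3(BJ)/def2-SVP in the gas phase was 11.2 kcal/mol too high.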